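Take nothing on trust here, and start from what the drawing itself shows: `C[C:7](C)=[N+:5]=[N-:4].C1COC(C[C:9]#[CH:8])O1>>C[C:7]1(C)[N:5]=[N:4][CH:8]=[C:9]1CC1OCCO1`. In the first molecule C7 carries two methyl groups and is bonded to N5, and N5 is bonded to the terminal N4. The formal charges sit on N5, plus, and on N4, minus. In the second molecule C8 is the end of the alkyne and bears a hydrogen, while C9 bears a methylene group. That methylene group leads on to a ring carbon that holds two oxygen atoms. The ring is five-membered, with two oxygen atoms and three carbon atoms.

As drawn, from left to right, this step is a 1,3-dipolar cycloaddition of a diazo compound to an alkyne.

What does the drawing require? Two bonds form: C7-C9 and N4-C8. C7-N5 drops to a single bond. C9-C8 is triple on the left and double on the right. On the right C7 keeps both methyl groups, C8 keeps its hydrogen and C9 keeps its methylene group. N4 and N5 remain bonded to each other there, and neither carries a formal charge.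

Energies lie outside what a drawing holds, and the calculation has to supply them. Its terms come ahead of any number. The level is B3LYP-D3(BJ)/def2-SVP in the gas phase, the energies are given in electronic energy and a barrier is counted from the complex of the two partners, unless something else is named. By bond order is meant the Wiberg bond order in the IAO basis.

Now the sceptic's questions, each put to the atoms at hand. Where on the path does the transition state lie? The transition state comes at 31% of the stretch of the path in which the bonds change. What separates C7 from C9, and N4 from C8, at that point? Once 31% of the stretch of the path in which the bonds change lies behind, the electronic energy at B3LYP-D3(BJ)/def2-SVP in the gas phase has come to 14.9 kcal/mol above the complex of the two partners; C7-C9 measures 2.31 Å (bond order 0.27), N4-C8 measures 2.28 Å (0.26). How far have the two forming bonds come there, by the measure of their bond orders? Early or late is judged here by the bond orders: on average the two forming bonds have come 25% of their way at the transition state (early under 40%, late over 60%), which makes it early; the place on the way, in per cent of the stretch, is a second measure.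

How high is that barrier? The calculation gives a 14.9 kcal/mol barrier in electronic energy above the complex of the two partners at B3LYP-D3(BJ)/def2-SVP in the gas phase. Beside it stands a 16.4 kcal/mol barrier in electronic energy above the complex of the two partners at ωB97M-V/def2-TZVP//B3LYP-D3(BJ)/def2-SVP in the gas phase.

Back to C7 and C9, and to N4 and C8: what do these pairs of atoms measure further along the path, and where does the energy stand by then? Once 76% of the stretch of the path in which the bonds change lies behind, the electronic energy at B3LYP-D3(BJ)/def2-SVP in the gas phase has come to 17.1 kcal/mol below the complex of the two partners; C7-C9 measures 1.78 Å (bond order 0.83), N4-C8 measures 1.82 Å (0.81). The path goes on beyond the point at 76% of that stretch: the energy there is still 35.9 kcal/mol above the minimum at the product end of the path. For the whole step, the calculation finds a reaction energy that comes to -53.0 kcal/mol in electronic energy between the minima at the two ends of the path at B3LYP-D3(BJ)/def2-SVP in the gas phase.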